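`Cl[C:5]1=[CH:4]C[CH:7]=[CH:3]1.CNC(=O)[CH:6]=[CH2:1]`

Six atoms make up the ring in which the bonds change: C1 and C6 of the alkene `[CH2:1]=[CH:6]C(=O)NC`, and C4, C5, C3 and C7 of the chlorinated diene `Cl[C:5]1=[CH:4]C[CH:7]=[CH:3]1`, which reacts in its s-cis form. C4-C6 forms and C7-C1 forms. C4-C5 drops to a single bond, C3-C7 drops to a single bond, and so does C6-C1, while C5-C3 rises to a double bond. The saddle point treated here is the exo one, and it leads to the bicyclic amide `CNC(=O)[C@H:6]1[CH2:1][C@@H:7]2[CH:3]=[C:5](Cl)[C@H:4]1C2`, with chlorine on C5.

How high is the barrier of this saddle point? A convention comes ahead of any value: barriers are counted from the separated molecules; unless something else is named they are given in electronic energy, in the gas phase, at ωB97M-V/def2-TZVP//B3LYP-D3(BJ)/def2-SVP. Under that convention the calculation finds a barrier in electronic energy above the separated molecules at ωB97M-V/def2-TZVP//B3LYP-D3(BJ)/def2-SVP in the gas phase that comes to 12.7 kcal/mol.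

What does the vibrational ground state add to this? With it included, the same saddle point has a barrier in electronic energy with zero-point energy above the separated molecules at ωB97M-V/def2-TZVP//B3LYP-D3(BJ)/def2-SVP in the gas phase that comes to 14.8 kcal/mol.

What is the next kind of energy? The enthalpy of activation is the difference in enthalpy between the transition state and the starting molecules, that is, the electronic energy with zero-point and thermal terms included on both sides. For this step the computed value is a barrier in enthalpy above the separated molecules at ωB97M-V/def2-TZVP//B3LYP-D3(BJ)/def2-SVP in the gas phase that comes to 14.0 kcal/mol.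

How high does the barrier stand as a free energy? Treating every vibration as harmonic, going from electronic energy to free energy (harmonic, 1 atm) at B3LYP-D3(BJ)/def2-SVP in the gas phase raises the barrier, counted from the separated molecules, by 15.5 kcal/mol. The outcome is a barrier in free energy (harmonic, 1 atm) above the separated molecules at ωB97M-V/def2-TZVP//B3LYP-D3(BJ)/def2-SVP in the gas phase that comes to 28.2 kcal/mol.

What does the choice of standard state do to this quantity? At the other standard state the optimised structures yield a barrier in free energy (harmonic, 1 M) above the separated molecules at ωB97M-V/def2-TZVP//B3LYP-D3(BJ)/def2-SVP in the gas phase that comes to 26.3 kcal/mol.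

What do other levels make of the same geometries? Side by side, keeping the structures of the saddle point and of the minima on both sides as B3LYP-D3(BJ)/def2-SVP gave them, the barrier in electronic energy above the separated molecules in the gas phase is 6.6 kcal/mol at B3LYP-D3(BJ)/def2-SVP, 16.4 kcal/mol at B3LYP/6-31G(d), 11.2 kcal/mol at B3LYP-D3(BJ)/def2-TZVP, 8.6 kcal/mol at M06-2X/6-31G(d) and 12.7 kcal/mol at ωB97M-V/def2-TZVP. Measured as shifts, set against B3LYP-D3(BJ)/def2-SVP, B3LYP/6-31G(d)//B3LYP-D3(BJ)/def2-SVP raises the barrier, counted from the separated molecules, by 9.8 kcal/mol, both in electronic energy in the gas phase. Likewise, set against B3LYP-D3(BJ)/def2-SVP, B3LYP-D3(BJ)/def2-TZVP//B3LYP-D3(BJ)/def2-SVP raises the barrier, counted from the separated molecules, by 4.6 kcal/mol, both in electronic energy in the gas phase. For the remaining functional, set against B3LYP-D3(BJ)/def2-SVP, M06-2X/6-31G(d)//B3LYP-D3(BJ)/def2-SVP raises the barrier, counted from the separated molecules, by 2.0 kcal/mol, both in electronic energy in the gas phase.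

One question on the free energy is still open: what results when the low modes are treated after Grimme? With that treatment the step shows a barrier in free energy (low modes after Grimme, 1 atm) above the separated molecules at ωB97M-V/def2-TZVP//B3LYP-D3(BJ)/def2-SVP in the gas phase that comes to 28.7 kcal/mol.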